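Exam question: what does the step `CC[C:9](C)=[C:4]=O.N#Cc1cccc([CH:6]=[O:1])c1>>CC[C@:9]1(C)[C:4](=O)[O:1][C@@H:6]1c1cccc(C#N)c1` make and break, and what reaction energy stands between its two sides?

C9-C6 and C4-O1 are the two bonds that have to be made; C9-C4 drops to a single bond and C6-O1 drops to a single bond, and no atom pair bonded on the left comes apart on the right.

As drawn, from left to right, this step is a [2+2] cycloaddition of a ketene with a carbonyl compound to a beta-lactone.

On the left stand two separate molecules. The first, `CC[C:9](C)=[C:4]=O`, is a ketene: C4 is the central carbon of its two adjacent double bonds, joined to C9 on one side and to its own oxygen on the other. C9 carries a methyl group and an ethyl group. The second, `N#Cc1cccc([CH:6]=[O:1])c1`, is an aldehyde on a benzene ring: C6 is the carbonyl carbon, O1 is its oxygen, and C6 carries one hydrogen and the ring. A cyano group stands on that ring, meta to the aldehyde group.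

On the right stands one molecule, `CC[C@:9]1(C)[C:4](=O)[O:1][C@@H:6]1c1cccc(C#N)c1`. It contains a four-membered ring made of three carbons and one oxygen. C4 is now the carbonyl carbon of a cyclic ester, with O1 as its ester oxygen. C9 and C6 are both stereocentres in the product, each drawn with a defined configuration, and neither atom is a stereocentre on the left.

In this class two molecules become one; both reaction energies are taken between the separate, relaxed molecules of the two sides, the reactant side's energy being taken off the product side's; the geometries, the harmonic frequencies and the energies all come from one level, B3LYP-D3(BJ)/def2-SVP in the gas phase; 298.15 K, every species an ideal gas at 1 atm. This step's reaction energy: -32.5 kcal/mol in electronic energy, -14.5 kcal/mol in free energy; the correction is +18.0 kcal/mol. Two molecules end as one, so free motion has turned into vibration: the entropy term alone comes to +14.9 kcal/mol; beside the entropy term stands +3.1 kcal/mol of zero-point energy and thermal enthalpy. Across all classes, over 22,021 computed steps in which two molecules become one (none larger than 28 non-hydrogen atoms), the middle one of the corrections is +18.1 kcal/mol; four in five stay between +16.1 kcal/mol and +19.7 kcal/mol; so a step of no known class is estimated by its electronic reaction energy plus 18.1 kcal/mol, with 2.0 kcal/mol as the margin. That margin comes from the classes counted, most of them cycloadditions, and does not hold for every class: many steps that join two molecules add only about 15 kcal/mol. The 383 steps counted for this class have their median correction at +18.2 kcal/mol, and four in five of the corrections lie between +17.1 kcal/mol and +19.0 kcal/mol; this step lies inside that range. For a further step of the class: add 18.2 kcal/mol to its electronic reaction energy to obtain the one in free energy; margin 1.1 kcal/mol, that range's farthest reach from its median; both margins are on the correction between the two kinds of energy, neither on the level's own error. For this step the count of molecules alone leads to -14.4 kcal/mol, the calculation to -14.5 kcal/mol: a gap of 0.1 kcal/mol, inside the count's margin of 2.0 kcal/mol. The class's rule yields -32.5 kcal/mol plus 18.2 kcal/mol, that is -14.3 kcal/mol, and leaves 0.2 kcal/mol to the computed -14.5 kcal/mol: inside the class's margin of 1.1 kcal/mol; on this step the rule by the count of molecules is the closer of the two.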